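In the imine `C/[N:7]=[CH:8]/C`, a methyl group sits on N7, and C8 carries a methyl group and one hydrogen; the two methyl groups stand trans across the C8-N7 double bond. In the alkene `N/[CH:4]=[CH:6]\O`, C4 carries an amino group and C6 a hydroxyl group, each carbon with one hydrogen, and these two groups stand cis across the C4-C6 double bond. The product as drawn is `C[N:7]1[C@@H:4](N)[C@@H:6](O)[C@H:8]1C`. A carbon-carbon bond forms, a carbon-nitrogen bond forms, a carbon-carbon double bond becomes a single bond and a carbon-nitrogen double bond becomes a single bond: this pattern the step shares with the other members of its class, steps that start from two molecules, all from a public data set, all recomputed alike. Of a structure only the changing bonds, and which of them have an atom in common, decide on membership; 10 non-hydrogen atoms is the largest member's size. The two molecules join across their double bonds, and the pairing of the atoms is read off the labels. The imine carbon C8 meets C6, the carbon with the hydroxyl group, and the new bond C8-C6 forms. The imine nitrogen N7 meets C4, the carbon with the amino group, and the new bond N7-C4 forms. In the same step, C4-C6 drops to a single bond and C8-N7 drops to a single bond. New in the product is a four-membered ring of one nitrogen and three carbons. N7 now bears its methyl group and two ring carbons, and each of C4, C6 and C8 is a stereocentre as drawn, with its amino, hydroxyl or methyl group and one hydrogen. Gas phase, electronic energies, barriers from the separated molecules; the geometries come from B3LYP-D3(BJ)/def2-SVP. 52.9 kcal/mol at B3LYP-D3(BJ)/def2-SVP, 55.4 kcal/mol at ωB97M-V/def2-TZVP: this step's barrier moves by +2.5 kcal/mol between the two. The class's own record, 85 steps computed alike: a median move of +2.7 kcal/mol, eight of ten from +1.2 kcal/mol to +4.6 kcal/mol: this step lies inside that span. The barrier at ωB97M-V/def2-TZVP of a next step computed alike is estimated by its barrier at B3LYP-D3(BJ)/def2-SVP with the class's median added, give or take 1.9 kcal/mol: it held in eight of ten or more of these steps. Taken as it is, this step's barrier at B3LYP-D3(BJ)/def2-SVP misses the one at ωB97M-V/def2-TZVP by 2.5 kcal/mol; the class's median added gives a sum of 55.6 kcal/mol, 0.2 kcal/mol away: within the allowance. This step is itself among the 85 steps counted.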